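Given `[CH3:5][OH:1].C/[N:4]=[CH:7]/C1OCCO1>>[CH2:5]=[O:1].C[NH:4][CH2:7]C1OCCO1`, with H5-C7 and H1-N4 to be made and H5-C5 and O1-H1 to be broken, what does the step do at its atoms, and what barrier does it have? As drawn, from left to right, this step is an uncatalysed transfer of two hydrogens from an alcohol to an imine.

The alcohol is methanol, `[CH3:5][OH:1]`: C5 carries O1, H5 and two further hydrogens, and O1 carries H1. The imine is `C/[N:4]=[CH:7]/C1OCCO1`, and its reacting unit is the C7-N4 double bond. N4 carries a methyl group. C7 carries one hydrogen and a dioxolane ring, joined through the ring carbon that stands between the two ring oxygens. That ring has five atoms, two of them oxygen and three of them carbon, and none of its bonds changes as drawn. The methyl group on N4 and the ring on C7 are drawn trans across the C7-N4 double bond. Both reactants are neutral, and no atom bears a formal charge on either side of the equation.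

All the changes lie at six atoms: O1, H1 and C5 and H5 of the alcohol, N4 and C7 of the imine. H1 passes from O1 to N4, so the oxygen end of methanol gives up its hydrogen to nitrogen. H5 passes from C5 to C7, so the carbon end of methanol gives up its hydrogen to carbon. Methanol thereby becomes formaldehyde, `[CH2:5]=[O:1]`, in which C5-O1 rises to a double bond and C5 keeps its two further hydrogens. C7-N4 drops to a single bond in the secondary amine `C[NH:4][CH2:7]C1OCCO1`, where N4 now bears the former H1 and C7 now bears the former H5.

Counted from the separated molecules: electronic energies, gas phase, geometries from B3LYP-D3(BJ)/def2-SVP throughout. Between B3LYP/def2-SVP and B3LYP-D3(BJ)/def2-SVP this step's barrier moves by -6.7 kcal/mol: from 24.4 kcal/mol to 17.7 kcal/mol. For that change the class's median is -6.7 kcal/mol over 31 steps computed alike; eight of ten lie between -9.0 kcal/mol and -5.8 kcal/mol; this step lies inside that span. The barrier at B3LYP/def2-SVP with the class's median added came within 2.3 kcal/mol of the barrier at B3LYP-D3(BJ)/def2-SVP in eight of ten or more of these steps: allow for as much on a next step of the class. Held against this step: the sum, 17.7 kcal/mol, lies 0.0 kcal/mol from the barrier at B3LYP-D3(BJ)/def2-SVP, 17.7 kcal/mol: inside the allowance. B3LYP-D3(BJ)/def2-SVP puts this step's barrier too low: on the same geometries ωB97M-V/def2-TZVP gives 29.7 kcal/mol.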